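Notes for later. Begin at the reactant end of the path, with the ring whole and every bond as drawn on the left. The step, labels on: `CC[C:7]1=[CH:6][CH2:9][S:3](=O)(=O)[C:8]1(C)C>>CC[C:7]([CH:6]=[CH2:9])=[C:8](C)C.O=[S:3]=O`. The step drawn here, read from left to right, is a cheletropic loss of sulfur dioxide from a 3-sulfolene to a diene.

Read the left side slowly. The ring has five members: C7, C6, C9, S3 and C8. S3 carries two oxygens, each drawn with a double bond, and it is bonded to two carbons, C9 and C8. These two carbons differ. C9 is a methylene carbon with two hydrogens. C8 has no hydrogen and carries two methyl groups. Next to C8 stands C7, which carries the ethyl group and shares the ring's one double bond with C6. C6 has one hydrogen.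

Now the right side. The ring is gone, and there are two molecules: sulfur dioxide, with S3 and its two oxygens, and an open diene that keeps all eight carbons. Its four-carbon run goes C9, C6, C7, C8. Every pair of atoms linked on the right was already linked on the left, so no new connection appears.

What has to change, then? Two bonds break: C9-S3 and C8-S3. C9-C6 rises to a double bond. C7-C8 rises to a double bond. C6-C7 drops to a single bond. The ethyl group stays on C7, and the two methyl groups stay on C8.

Conventions for everything below: unless something else is named, barriers are counted from the minimum at the reactant end of the path and given in electronic energy, in the gas phase, at B3LYP-D3(BJ)/def2-SVP. For the bonds, by bond order is meant the Wiberg bond order in the IAO basis, by charge the IAO charge.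

Where on the path does the transition state lie? 48% of the stretch of the path in which the bonds change lies before the transition state. And how far have the two breaking bonds changed by then? The two breaking bonds have made 57% of their change in bond order at the transition state, on average: by that measure (under 40% early, over 60% late) it is central; where it lies on the way, in per cent of the stretch, is another measure.

For the geometry there, look at C9 and C8 on either side of S3: 48% of the way along the stretch of the path in which the bonds change, the electronic energy at B3LYP-D3(BJ)/def2-SVP in the gas phase lies 22.3 kcal/mol above the minimum at the reactant end of the path; C9-S3 measures 2.42 Å (bond order 0.29), C8-S3 measures 2.26 Å (0.36).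

How high is the barrier to opening this ring? The calculation finds a barrier of 22.3 kcal/mol in electronic energy above the minimum at the reactant end of the path at B3LYP-D3(BJ)/def2-SVP in the gas phase. Right beside it stands a barrier of 37.0 kcal/mol in electronic energy above the minimum at the reactant end of the path at ωB97M-V/def2-TZVP//B3LYP-D3(BJ)/def2-SVP in the gas phase.

Then back to C9, C8 and S3: 99% of the way along the stretch of the path in which the bonds change, the electronic energy at B3LYP-D3(BJ)/def2-SVP in the gas phase lies 11.5 kcal/mol above the minimum at the reactant end of the path; C9-S3 measures 2.97 Å (bond order 0.04), C8-S3 measures 2.70 Å (0.09). The path goes on beyond the point at 99% of that stretch: the energy there is still 9.7 kcal/mol above the minimum at the product end of the path. In the calculation the whole step carries a 1.8 kcal/mol reaction energy in electronic energy between the minima at the two ends of the path at B3LYP-D3(BJ)/def2-SVP in the gas phase. B3LYP-D3(BJ)/def2-SVP puts this step's reaction energy too low: on the same geometries ωB97M-V/def2-TZVP gives +15.7 kcal/mol.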